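Student: How close can somebody come to the barrier and the geometry of this four-atom transition state from the drawings alone?

Start with what the forecaster could see, and what not. It had the two drawn molecules, the product and the list of bonds that change. It had no energy, no length and no bond order from any calculation. The reaction is `C[C:4](=O)[OH:5].[H]/[N:2]=[C:8](/C)N>>C[C:4](=O)[NH:2][C:8](C)(N)[OH:5]`, and partner A is `C[C:4](=O)[OH:5]`, which bears C4 and O5, and partner B is `[H]/[N:2]=[C:8](/C)N`, which bears N2 and C8. The drawings tell the bookkeeping. C4-N2 forms. O5-C8 forms. C4-O5 breaks. The hydroxyl group therefore moves from one carbon to the other while the nitrogen attaches itself to the carbonyl carbon, and C4, N2, C8 and O5 close a ring of four atoms.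

Now the reasoning. The forecaster reasoned that a four-membered array would give poor orbital overlap, so it expected a steep climb. It thought that the two molecules should still suit each other as polar partners, with the imine nitrogen giving electrons and the acid carbon taking them. The forecaster argued that the amino and methyl groups on the amidine carbon would help the nitrogen attack, and it thought that the same groups would make that carbon less ready to accept the oxygen. The forecaster judged that trading an acid for an amide and a tetrahedral carbon should leave the energy balance close to even, so it expected a saddle point in the middle of the path. On the two carbon-oxygen contacts, the forecaster expected the breaking bond to be stretched but still present. It expected the new bond to be still long, since it thought that the oxygen's move would trail the nitrogen's addition.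

Then the calculation. On the course of the reaction it finds that the path has a single stage. The geometry of the saddle point comes out as 1.55 Å for C4-N2 and 2.09 Å for O5-C8 and 1.83 Å for C4-O5 at the transition state. To judge how much bonding stands behind those distances you need a definition: bond orders are Wiberg bond orders in the IAO basis, at B3LYP-D3(BJ)/def2-SVP. With that in hand, the bond order of C4-N2 at the transition state, 0.79, is larger than that of O5-C8, 0.24. For the oxygen's old bond the calculation gives a bond order of 0.45 for C4-O5 at the transition state. Averaged over the ring, the three forming and breaking bonds have made 49% of their change in bond order on average.

For the energy, a convention comes before anything else: barriers are counted from the separated molecules; unless something else is named they are given in electronic energy, in the gas phase, at ωB97M-V/def2-TZVP//B3LYP-D3(BJ)/def2-SVP. The calculation gives a barrier of 39.7 kcal/mol in electronic energy above the separated molecules at ωB97M-V/def2-TZVP//B3LYP-D3(BJ)/def2-SVP in the gas phase. You may ask where the climb is spent. In the calculation's split of the energy, the 66.6 kcal/mol of electronic energy to distort partner A, the 9.5 kcal/mol of electronic energy to distort partner B and the electronic interaction energy of -40.0 kcal/mol between them add up to the barrier of 36.1 kcal/mol in electronic energy above the separated molecules at B3LYP-D3(BJ)/def2-SVP in the gas phase.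

Now we can go through the guesses one at a time. On where the saddle point lies along the path: the blind forecast that the transition state would be central holds: the saddle point is central. On the oxygen's old bond: the blind forecast of 1.85 Å for C4-O5 at the transition state came out 0.02 Å too long, which counts as a hit. On the oxygen's new bond: the forecast of 2.05 Å for O5-C8 came out 0.04 Å too short, which counts as a hit. On the height of the climb: the blind forecast of 38.0 kcal/mol for the barrier in electronic energy above the separated molecules at ωB97M-V/def2-TZVP//B3LYP-D3(BJ)/def2-SVP in the gas phase came out 1.7 kcal/mol too low, which counts as a hit.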